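`C/[CH:2]=[CH:1]/[CH:8]=[CH2:6].C=C[CH:5]=[O:9]`

Six atoms make up the ring in which the bonds change: C2, C1, C8 and C6 from one molecule, C5 and O9 from the other. The four carbons belong to the open-chain diene `C/[CH:2]=[CH:1]/[CH:8]=[CH2:6]`, a chain that runs C6, C8, C1, C2 with a double bond at each end. C6 is a methylene end with nothing on it but its two hydrogens. C2, the other end, carries a methyl group and one hydrogen. The inner carbons C8 and C1 hold one hydrogen each. The other molecule is acrolein, `C=C[CH:5]=[O:9]`: C5 is the carbonyl carbon, double-bonded to O9, and it bears one hydrogen and a vinyl group. That vinyl group stays outside the ring, and its double bond is drawn unchanged in the product.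

The two molecules join at both ends of the diene, along the exo approach. The methylene end bonds to the carbonyl carbon, and C6-C5 forms. The methyl-bearing end bonds to the oxygen, and C2-O9 forms. In the same step, C8-C1 rises to a double bond, C6-C8 drops to a single bond, and C1-C2 drops to a single bond. C5-O9 also drops to a single bond.

The product is `C=C[C@H:5]1[CH2:6][CH:8]=[CH:1][C@H:2](C)[O:9]1`, a six-membered ring of five carbons and one oxygen. Reading round from O9, the ring runs C5, C6, C8, C1, C2 and back to O9. Its one double bond lies between C8 and C1, and O9 is now an ether oxygen. The methyl group ends up on C2 and the vinyl group on C5, so the two substituted carbons flank the oxygen. Each keeps one hydrogen, and each is a stereocentre as drawn. C6 is now a ring methylene between C5 and C8.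

For this reaction's class there is a card, counted over 36 reactions that we computed ourselves; as drawn, each is a hetero-Diels-Alder reaction of a diene with a heterodienophile, and each has a path that joins its two ends; all of them are computed here along the path that takes the exo approach, and pair butadiene or a 1-substituted open-chain diene with an aliphatic aldehyde. Energies are electronic energies at ωB97M-V/def2-TZVP//B3LYP-D3(BJ)/def2-SVP in the gas phase; a barrier counts from the separated molecules. Eight of ten barriers of the card lie between 21.1 kcal/mol and 30.8 kcal/mol; the median is 27.4 kcal/mol. As an estimate for a member left out, the median of the others has a mean absolute error of 2.8 kcal/mol; for 50% of the members it lies within two kcal/mol. Made without this reaction, the estimate is 27.5 kcal/mol. Its calculated barrier is 25.1 kcal/mol. Against the card's middle eight tenths this barrier lies inside the span. At 2.4 kcal/mol too high, the estimate's miss is about as large as the card's mean error of 2.8 kcal/mol. At the saddle point, C6-C5: between 2.00 Å and 2.19 Å in eight of ten of the card's reactions, 2.08 Å by the card's estimate, 2.07 Å in the calculation; C2-O9: between 1.87 Å and 2.05 Å in eight of ten of the card's reactions, 1.97 Å by the card's estimate, 1.99 Å in the calculation. The saddle point is central, judged by how far the bond changes have come.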